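In `CC(=O)[C:7](=[CH2:4])[CH2:2][O:6][S@:3](=O)C(C)(C)C>>CC(=O)[C:7]([CH2:4][S:3](=O)(C(C)(C)C)=[O:6])=[CH2:2]`, an acetyl group sits on C7, the inner carbon of an alkene whose outer end is the methylene carbon C4, and the carbonyl joined directly to that alkene makes the reactant an enone. C7 also carries a second methylene carbon, C2, and C2 bears O6, the oxygen that links the carbon chain to sulfur. S3 carries O6, a tert-butyl group and a doubly bonded oxygen, and it is drawn as a stereocentre. The step drawn here, read from left to right, is a [2,3] rearrangement of an allyl sulfinate to an allyl sulfone. The C4-S3 bond forms between the outer alkene carbon and sulfur, and the C2-O6 bond breaks at the opposite end of the allyl unit. C4-C7 drops to a single bond, C7-C2 rises to a double bond, and O6-S3 rises to a double bond. At the saddle point the reacting atoms C4, C7, C2, O6 and S3 form a ring of five atoms. New in the product is the sulfone: S3 bears C4, the tert-butyl group and two doubly bonded oxygens, and it is drawn with no stereocentre. C2 is now the terminal methylene of the alkene. On geometries from B3LYP-D3(BJ)/def2-SVP throughout: electronic energies in the gas phase, with barriers from the reactant at its lowest located minimum. At B3LYP-D3(BJ)/def2-SVP this step's barrier is 29.9 kcal/mol, at B3LYP-D3(BJ)/def2-TZVP 23.4 kcal/mol: a move by -6.5 kcal/mol. Computed alike, 98 steps of its class show a median move of -7.1 kcal/mol; eight of ten of those steps lie between -7.8 kcal/mol and -6.1 kcal/mol: this step lies inside that span. What to allow for on a next step of this class computed alike: 1.0 kcal/mol around the barrier at B3LYP-D3(BJ)/def2-SVP with the class's median added, as in eight of ten or more of these steps. With no median added, this step's two barriers, 29.9 kcal/mol and 23.4 kcal/mol, are 6.5 kcal/mol apart; once the median is added the distance is 0.6 kcal/mol (the sum: 22.8 kcal/mol): within the allowance. This step is not among the 98 steps counted.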